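Let us start with what is on the board. The reactant is `CC(C)(C)[C@:2]1(C)[CH:6]=[CH:7][O:9]1`, and we read off what sits on C2: a tert-butyl group, a methyl group, the ring oxygen O9 and the ring carbon C6. Each of C6 and C7 carries one hydrogen, and these two carbons share the double bond. O9 is bonded to C2 on one side and to C7 on the other. Both alkyl groups of the molecule stand on the same ring atom. The molecule holds one ring, and that ring has four atoms, one of them oxygen. Going round it, we pass from C2 to C6, on to C7, on to O9 and back to C2.

Now we write the whole change beside it: `CC(C)(C)[C@:2]1(C)[CH:6]=[CH:7][O:9]1>>CC(C)(C)/[C:2](C)=[CH:6]/[CH:7]=[O:9]`. The step drawn here, read from left to right, is a four-electron ring opening of a 2H-oxete.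

We compare the two sides atom by atom. On the right the ring is gone, and a chain runs from C2 through C6 and C7 to O9. C7 keeps its hydrogen and, with O9, makes an aldehyde end. The tert-butyl and methyl groups stay on C2, and the stereocentre of the left side is now one end of a double bond. One bond breaks, O9-C2, and none forms. O9-C7 rises to a double bond. C6-C2 rises to a double bond as well. C7-C6 drops to a single bond.

That leaves us with open questions. How long is the breaking bond at points along the path? Where along the path does the transition state lie, and how high does it stand?

We need two conventions on the board for this. Here is the one for energies: barriers are counted from the minimum at the reactant end of the path; unless something else is named they are given in electronic energy, in the gas phase, at B3LYP-D3(BJ)/def2-SVP. And for the bonds, the bond orders are of Wiberg's kind, in the IAO basis.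

We keep our eyes on O9-C2, the bond between the ring oxygen and the carbon with the two alkyl groups. 7% into the stretch of the path in which the bonds change, the electronic energy at B3LYP-D3(BJ)/def2-SVP in the gas phase stands at 8.7 kcal/mol above the minimum at the reactant end of the path; O9-C2 is 1.65 Å long (bond order 0.81).

Where along the stretch does this bond reach the midpoint of its change? O9-C2 reaches half of its change at 60% of the stretch of the path in which the bonds change.

Now the saddle point: where is it? The transition state lies at 67% of that stretch. Judged by how far the bond changes have come, the transition state is central, and the path runs in one stage. And its height? The climb comes out as a barrier of 23.9 kcal/mol in electronic energy above the minimum at the reactant end of the path at B3LYP-D3(BJ)/def2-SVP in the gas phase; beside it stands a barrier of 27.5 kcal/mol in electronic energy above the minimum at the reactant end of the path at ωB97M-V/def2-TZVP//B3LYP-D3(BJ)/def2-SVP in the gas phase.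

Then we turn to the far side of the saddle point. How long is O9-C2 there, and what bond order does it still have? 96% into the stretch of the path in which the bonds change, the electronic energy at B3LYP-D3(BJ)/def2-SVP in the gas phase stands at 17.9 kcal/mol above the minimum at the reactant end of the path; O9-C2 is 2.30 Å long (bond order 0.14).

The point at 96% of that stretch is not the path's end: its energy stands 43.7 kcal/mol above the minimum at the product end of the path. The calculation gives the step a -25.8 kcal/mol reaction energy in electronic energy between the minima at the two ends of the path at B3LYP-D3(BJ)/def2-SVP in the gas phase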